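Read off the drawing, `C[N-:3][N+:4]#[C:7]c1ccccc1` carries a methyl group on N3 and a phenyl group on C7. N3 bears a formal negative charge and N4, the middle atom of the chain, a formal positive charge, with a triple bond drawn between N4 and C7. The other molecule, `c1csc([C:9]#[CH:2])c1`, is a thiophene ring with an ethynyl group on the ring carbon next to sulfur: C9 is the ethynyl carbon joined to that ring, and C2 is the outer ethynyl carbon, which bears one hydrogen. The two ends of the three-atom chain, N3 and C7, are the atoms that react, and they meet the two ethynyl carbons. A new bond C7-C9 forms, joining the phenyl-bearing carbon to the thiophene-bearing carbon, and a new bond N3-C2 forms, joining the methyl-bearing nitrogen to the outer carbon. No bond breaks: C7-N4 and C9-C2, each a triple bond in the reactants, stay as bonds between the same atoms and become bonds of the ring that closes. The product is `C[n:3]1[n:4][c:7](-c2ccccc2)[c:9](-c2cccs2)[cH:2]1`. Its new ring has five members, two of them adjacent nitrogens. Every reacting atom is now a ring atom, and the formal charges on N3 and N4 are gone.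

The numbers of 31 reactions of our own computing, each, as drawn, a 1,3-dipolar cycloaddition of a nitrile imine to an alkyne, stand together on a card (a summary in numbers, counted over reactions of one class) of this reaction's class; these reactions all pair a nitrile imine with a terminal alkyne; for each the path counted is the one that bonds the substituted carbon of the alkyne to the carbon end of the dipole. The level is ωB97M-V/def2-TZVP//B3LYP-D3(BJ)/def2-SVP in the gas phase, the energies are electronic, and a barrier counts from the complex of the two partners. Half of the card's barriers lie under 12.0 kcal/mol, half over it; the middle eight tenths reach from 9.3 kcal/mol to 14.0 kcal/mol. With each member left out in turn, the median of the others misses its barrier by 1.7 kcal/mol on the mean and comes within two kcal/mol for 65% of them. For this reaction the estimate, the median of the other members, is 11.9 kcal/mol. This reaction's calculated barrier is 12.3 kcal/mol. Held against the range that eight in ten of the card's barriers fill, this barrier lies inside it. At 0.4 kcal/mol too low, the estimate's miss is smaller than the card's mean error of 1.7 kcal/mol. At the saddle point, C7-C9 measures 2.32 Å to 2.47 Å in eight of ten of the card's reactions, 2.37 Å by the card's estimate and 2.47 Å in the calculation; N3-C2 measures 2.27 Å to 2.48 Å in eight of ten of the card's reactions, 2.39 Å by the card's estimate and 2.25 Å in the calculation.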